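`[CH3:5][OH:4].CC/[CH:7]=[N:9]/C>>[CH2:5]=[O:4].CC[CH2:7][NH:9]C`

`[CH3:5][OH:4].COC(=O)c1ccc(/[CH:7]=[N:9]/C)cc1>>[CH2:5]=[O:4].COC(=O)c1ccc([CH2:7][NH:9]C)cc1`

Taken from left to right as drawn, each of the two reactions is an uncatalysed transfer of two hydrogens from an alcohol to an imine.

Only one thing differs between the two structures: the group on C7, ethyl in the ethyl member and 4-(methoxycarbonyl)phenyl in the 4-(methoxycarbonyl)phenyl member. Left-hand side, for both members: the alcohol, where C5 carries O4 and H5 and O4 carries H4, plus the imine, with C7 double-bonded to N9. Right-hand side, for both members: the carbonyl compound made of C5 and O4, plus the amine, where C7 carries the former H5 and N9 carries the former H4.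

Bonds, for both members at once: H5-C7 forms and H4-N9 forms; H5-C5 breaks and O4-H4 breaks. C5-O4 rises to a double bond and C7-N9 drops to a single bond.

Now the changed group. It is bonded directly to C7, an atom whose bonds change, on both sides of the arrow. On the left it belongs to the imine, on the right to the amine, and on each side C7 links it to N9. The alcohol and the carbonyl compound hold no part of it. In the ethyl member, the methylene end of the group is the atom on C7. In the 4-(methoxycarbonyl)phenyl member, a ring carbon is the atom on C7, and the ester group stands further off, on the ring carbon opposite.

Gas phase and electronic energy are common to the four reaction energies; lower means further towards the negative; at 1.0 kcal/mol or less apart, two reaction energies are too close to call; either member's reaction energy is a difference between the separate, relaxed molecules of the two sides: right-hand side less left-hand side; structures are not part of the comparison: reactants and products are those optimised at B3LYP-D3(BJ)/def2-SVP for both levels.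

At B3LYP/def2-SVP the reaction energy of the ethyl member is 1.1 kcal/mol and that of the 4-(methoxycarbonyl)phenyl member 4.1 kcal/mol; the ethyl member's reaction energy is the lower of the two, by 3.0 kcal/mol.

The reaction energies at B3LYP-D3(BJ)/def2-SVP are 0.3 kcal/mol (the ethyl member) and 2.6 kcal/mol (the 4-(methoxycarbonyl)phenyl member), so that the ethyl member lies 2.3 kcal/mol lower.

The difference, the 4-(methoxycarbonyl)phenyl member's reaction energy less the ethyl member's, is itself a reaction energy: that of a formal exchange, the 4-(methoxycarbonyl)phenyl member's reaction run forwards and the ethyl member's run backwards.

Putting B3LYP-D3(BJ)/def2-SVP in place of B3LYP/def2-SVP shifts the ethyl member's reaction energy by -0.8 kcal/mol and the 4-(methoxycarbonyl)phenyl member's by -1.5 kcal/mol; that takes the difference from +3.0 kcal/mol to +2.3 kcal/mol: a change of 0.7 kcal/mol.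

For this class the count runs over 169 pairs, which draw on 157 reactions: 0.2 kcal/mol is the median size of a difference's change, 0.5 kcal/mol that of a reaction energy's shift; in eight pairs out of ten the change is 0.6 kcal/mol or less; of 117 pairs with a lower member at B3LYP/def2-SVP, that member is still the lower at B3LYP-D3(BJ)/def2-SVP in 109, the other one in none, and the call is too close in 8; the pairs counted for the class include this pair.

In the case of one more pair from this class, no correction is applied: the difference at B3LYP/def2-SVP is taken over at B3LYP-D3(BJ)/def2-SVP, and eight times out of ten that misses by 0.6 kcal/mol or less; in 109 of the 117 ranked pairs the lower member stays the same; one reaction energy alone shifts by 0.5 kcal/mol in the median, at least double the 0.2 kcal/mol of a difference; what is measured is the change of level, not the error of either level.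

For this pair the rule is off by 0.7 kcal/mol, a miss outside the 0.6 kcal/mol that covers eight pairs in ten; and the ethyl member keeps the lower reaction energy from B3LYP/def2-SVP to B3LYP-D3(BJ)/def2-SVP.

How often such an estimate holds was counted on some computed cases of the class; for further cases it may hold less often.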